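On seeing `C/[N:5]=[N+:8](\[C:2]#N)[N-:4]C` beside `C/[N:5]=[N:8]/[N:4](C)[C:2]#N`, the forecaster thought of a cyano group hopping from one nitrogen to its neighbour. As drawn, N8 carries a formal positive charge and the cyano carbon C2. N4 carries the formal negative charge and a methyl group. In the product both formal charges are gone and C2 stands on N4. The bond N4-C2 forms and the bond N8-C2 breaks, and the reacting atoms N4, N8 and C2 close a ring of three atoms at the transition state.

What did the forecaster make of this? The forecaster reasoned that turning a charge-separated molecule into a neutral one should release a good deal of energy. From that it expected a transition state close to the reactant in its look, an early one. The breaking bond should then be stretched only somewhat beyond an ordinary single bond, and the forming bond should still be long. The forecaster argued that the cyano carbon could take up electron density while bridging the two nitrogens. It also reasoned that N4 would already stand next to C2, so that bonding could begin without much distortion. Since the new bond would form as the old one breaks, the forecaster expected a cost below that of a full bond cleavage.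

What has to be known before any of this can be weighed? The geometry of the saddle point, to begin with. Is the stationary point a true saddle at all? The optimised structure has a single imaginary frequency of 544i cm-1, and of the stretching of the two forming and breaking bonds in the imaginary mode, N4-C2 makes up 78%.

How long is the forming bond there? The calculation finds N4-C2 measuring 1.66 Å at the transition state, against N4-C2 measuring 1.34 Å at the product end of the path. On that distance, the blind forecast of 1.98 Å for N4-C2 at the transition state came out 0.32 Å too long.

And the bond that has to go? It starts as N8-C2 measuring 1.40 Å at the reactant end of the path and appears as N8-C2 measuring 1.46 Å at the transition state. The forecast of 1.72 Å for N8-C2 came out 0.26 Å too long.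

Lengths alone leave open how far the electrons have moved. A convention is needed for that question: bond orders are Wiberg bond orders in the IAO basis and charges are IAO charges, at B3LYP-D3(BJ)/def2-SVP. Counted this way, the saddle point shows N4-C2 with a bond order of 0.53 at the transition state and N8-C2 with a bond order of 0.78. Over both bonds, the two forming and breaking bonds have made 34% of their change in bond order on average. As to where the saddle lies on the way, the blind forecast that the transition state would be early holds: the saddle point is early.

What remains is the height of the climb, and an energy needs its frame stated: the level is ωB97M-V/def2-TZVP//B3LYP-D3(BJ)/def2-SVP in the gas phase and the energies are given in electronic energy, unless something else is named; a barrier is counted from the minimum at the reactant end of the path. The end point of the path is tied to its start by a -36.8 kcal/mol reaction energy in electronic energy between the minima at the two ends of the path at ωB97M-V/def2-TZVP//B3LYP-D3(BJ)/def2-SVP in the gas phase. How high is the saddle between them? The computed answer is a 37.4 kcal/mol barrier in electronic energy above the minimum at the reactant end of the path at ωB97M-V/def2-TZVP//B3LYP-D3(BJ)/def2-SVP in the gas phase. Concerning this height, the blind forecast of 28.0 kcal/mol for the barrier in electronic energy above the minimum at the reactant end of the path at ωB97M-V/def2-TZVP//B3LYP-D3(BJ)/def2-SVP in the gas phase came out 9.4 kcal/mol too low.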